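`C[C:2]#[N+:8][CH-:6][C:1](Oc1ccccc1)=[CH2:5]>>C[C:2]1=[N:8][CH:6]=[C:1](Oc2ccccc2)[CH2:5]1`

`CC(C)(C)O[C:1](=[CH2:5])[CH-:6][N+:8]#[C:2]C>>CC(C)(C)O[C:1]1=[CH:6][N:8]=[C:2](C)[CH2:5]1`

Taken from left to right as drawn, each of the two reactions is a 1,5-electrocyclisation of a C-vinyl nitrile ylide.

The phenoxy member and the tert-butoxy member share one open chain of five atoms: C2, N8, C6, C1 and C5. On each left-hand side, C2 carries a methyl group and is triply bonded to N8, which bears a formal positive charge. N8 is joined to C6, a carbon with one hydrogen and a formal negative charge; C6 is singly bonded to C1, and C1 is doubly bonded to the methylene end C5. Each right-hand side is a neutral molecule with a five-membered ring holding one nitrogen atom. The new bond, C2-C5, closes that ring, and no pair of atoms bonded on the left-hand side is parted on the right-hand side. C1-C5 drops to a single bond and C6-C1 rises to a double bond, while C2-N8, triple on the left-hand side, is double on the right-hand side. The formal charges on N8 and C6 are gone. The one changed group is joined to C1 through its oxygen atom: phenoxy in one member, tert-butoxy in the other. On both sides it stands on C1, an atom whose bonds change, next to C5, one end of the new bond.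

Gas phase and electronic energy are common to the four reaction energies; the same structures, those optimised at B3LYP-D3(BJ)/def2-SVP, are used at both levels; lower means more negative or less positive, and a lower member is named only where the two differ by more than 1.0 kcal/mol; one definition serves both members: right-hand side less left-hand side, taken between the reactant and the product, each at its lowest located minimum.

The phenoxy member has a reaction energy of -38.0 kcal/mol at B3LYP/def2-SVP, the tert-butoxy member one of -40.6 kcal/mol; the tert-butoxy member's reaction energy is the lower of the two, by 2.6 kcal/mol.

At B3LYP-D3(BJ)/def2-SVP the phenoxy member shows a reaction energy of -38.9 kcal/mol, the tert-butoxy member one of -40.1 kcal/mol: a difference of 1.2 kcal/mol, and the tert-butoxy member lies lower.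

Run the tert-butoxy member's reaction forwards and the phenoxy member's backwards, on paper: the energy of that exchange is the tert-butoxy member's reaction energy less the phenoxy member's.

The phenoxy member's reaction energy shifts by -0.9 kcal/mol between B3LYP/def2-SVP and B3LYP-D3(BJ)/def2-SVP; the tert-butoxy member's shifts by +0.5 kcal/mol; the difference reads -2.6 kcal/mol at B3LYP/def2-SVP and -1.2 kcal/mol at B3LYP-D3(BJ)/def2-SVP and so changes by 1.4 kcal/mol.

For 121 counted pairs from 108 reactions of the class, a reaction energy shifts by 0.9 kcal/mol in the median, a difference by 0.5 kcal/mol (sizes only); eight in ten differences change by 0.9 kcal/mol at most; a lower member can be named at B3LYP/def2-SVP in 87 pairs: at B3LYP-D3(BJ)/def2-SVP the same member is lower in 78, the other in none, and the call is too close in 9; this pair is one of the pairs counted for the class.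

For one more pair from the class, take the difference at B3LYP-D3(BJ)/def2-SVP to be its value at B3LYP/def2-SVP: within 0.9 kcal/mol of that value eight times out of ten; of the 87 ranked pairs the ranking survives in 78; one reaction energy alone shifts by 0.9 kcal/mol in the median, more than the 0.5 kcal/mol of a difference but short of double; the accuracy of either level is not what these counts test.

In this pair the difference changes by 1.4 kcal/mol, outside the rule's 0.9 kcal/mol; at B3LYP/def2-SVP as at B3LYP-D3(BJ)/def2-SVP, the lower reaction energy belongs to the tert-butoxy member.

How often such an estimate holds was counted on some computed cases of the class; for further cases it may hold less often.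

On the same geometries the more reliable ωB97M-V/def2-TZVP gives reaction energies of -47.1 kcal/mol for the phenoxy member and -48.4 kcal/mol for the tert-butoxy member.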